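The reaction as drawn is `c1cccnc1C(=O)C[CH:6]Cc1ccccc1.[CH2:1]=[CH:9]C#N>>c1ccccc1C[C@@H:6]([CH2:1][CH:9]C#N)CC(=O)c1ccccn1`. In the substrate, C6 is the radical carbon. It carries one hydrogen and two methylene groups: one bears a phenyl ring, and the other bears a ketone carbonyl group attached to a pyridine ring. In the acrylonitrile, C9 carries the cyano group and C1 is the methylene end of the double bond.

As drawn, the step is an addition of a carbon radical to an alkene bearing an acceptor group.

Which bonds change? C6-C1 forms and joins the two molecules. C1-C9 falls to a single bond. In the product, C9 is the radical carbon, next to the cyano group, and C6 bears a hydrogen and three carbon chains.

How close do C6 and C1 stand at the saddle point, and how much has the alkene bond stretched there? The calculation locates C6-C1 at 2.32 Å at the saddle point, beside C1-C9 at 1.35 Å in the transition state.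

What do the structures on either side show for comparison? They have C1-C9 at 1.33 Å at the path's reactant end, C1-C9 at 1.49 Å in the path's last minimum and C6-C1 at 1.55 Å at the product end of the path.

How high is the climb to this transition state? Here, the zero is the complex of the two partners, with gas-phase free energy (Grimme's treatment of low modes, at 298 K and 1 atm). The origin of the energies and structures is a neural network potential, OrbMol v2. The addition of C6 to C1 has a barrier of 7.3 kcal/mol. The start is one located arrangement of the partners, in one conformer, which need not be the lowest.

Where does the energy of the step finish? For the whole step, the computation shows a reaction energy of -21.3 kcal/mol, from start to end of the path. The potential imitates ωB97M-V in def2-TZVPD.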